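Start with the bonds. In `N#C[C@H:5]1[C:4](=O)[CH:2]=[C:1]1F>>N#C/[CH:5]=[C:1](/F)[CH:2]=[C:4]=O` the one bond that has to break is C4-C5, and no bond forms between atoms that were apart. The rest is a reshuffling of bond order: C4-C2 rises to a double bond, C1-C5 rises to a double bond, and C2-C1 drops to a single bond.

As drawn, the left side is a four-membered ring of C1, C2, C4 and C5. C1 bears the fluorine, C4 the carbonyl oxygen, and C5 the cyano group and a hydrogen. On the right side the ring is gone and the same four carbons stand in an open chain, running C5, C1, C2, C4. C5 keeps its cyano group and hydrogen, C1 keeps its fluorine, and the oxygen stays on C4, which now has a double bond on each side.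

The step drawn here, read from left to right, is an electrocyclic ring opening of a cyclobutenone to a vinylketene.

A chemist holding this ring wants three things answered. How high is the saddle point between ring and chain? How much energy separates the two ends? And how far does each number differ from one level of theory to the next? The saddle point and the minima on both sides were optimised at B3LYP-D3(BJ)/def2-SVP, and every other level here is a single point on those structures.

Energies are given in electronic energy at B3LYP-D3(BJ)/def2-SVP in the gas phase, unless something else is named, and a barrier is counted from the reactant at its lowest located minimum. Getting from the ring to the saddle point costs a 17.6 kcal/mol barrier in electronic energy above the reactant at its lowest located minimum at B3LYP-D3(BJ)/def2-SVP in the gas phase. Between the ring and the open chain lies a reaction energy of -13.3 kcal/mol in electronic energy between the separate, relaxed molecules of the two sides at B3LYP-D3(BJ)/def2-SVP in the gas phase.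

Two more levels remain, and both use another basis set. The climb from the ring comes out as a 17.9 kcal/mol barrier in electronic energy above the reactant at its lowest located minimum at B3LYP/6-31G(d)//B3LYP-D3(BJ)/def2-SVP in the gas phase. For ring against chain, the calculation has a reaction energy of -12.6 kcal/mol in electronic energy between the separate, relaxed molecules of the two sides at B3LYP/6-31G(d)//B3LYP-D3(BJ)/def2-SVP in the gas phase. In electronic energy in the gas phase, the change from B3LYP-D3(BJ)/def2-SVP to B3LYP/6-31G(d)//B3LYP-D3(BJ)/def2-SVP moves the barrier, counted from the reactant at its lowest located minimum, by 0.4 kcal/mol, which counts as about the same.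

The last of the levels puts the climb from the ring at a 17.3 kcal/mol barrier in electronic energy above the reactant at its lowest located minimum at B3LYP-D3(BJ)/6-31G(d)//B3LYP-D3(BJ)/def2-SVP in the gas phase. Ring against chain stands at a reaction energy of -12.5 kcal/mol in electronic energy between the separate, relaxed molecules of the two sides at B3LYP-D3(BJ)/6-31G(d)//B3LYP-D3(BJ)/def2-SVP in the gas phase. In electronic energy in the gas phase, the change from B3LYP-D3(BJ)/def2-SVP to B3LYP-D3(BJ)/6-31G(d)//B3LYP-D3(BJ)/def2-SVP moves the barrier, counted from the reactant at its lowest located minimum, by 0.3 kcal/mol, which counts as about the same.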